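For the step `N=[C:9]=[NH:8].[O:7]=[CH:3][OH:2]>>N=[C:9]([NH2:8])[O:7][CH:3]=[O:2]`, how high is the barrier, and how much does that number differ from one level of theory to another?

Two bonds have to be made and one broken: N8-H2 forms, C9-O7 forms and O2-H2 breaks. The structures show what this asks of each partner. In `N=[C:9]=[NH:8]`, C9 carries two double bonds, one to N8 and one to the unlabelled nitrogen. In `[O:7]=[CH:3][OH:2]`, C3 has a double bond to O7 and a single bond to O2, and H2 sits on O2. In `N=[C:9]([NH2:8])[O:7][CH:3]=[O:2]`, the former H2 sits on N8, O7 links C9 to C3, and the double bond to the unlabelled nitrogen is still in place. In the same step, C3-O2 rises to a double bond, O7-C3 drops to a single bond and N8-C9 drops to a single bond. The step drawn here, read from left to right, is an addition of a carboxylic acid to a carbodiimide over a ring of six, giving the O-acylisourea.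

The saddle point and the minima on both sides were optimised at B3LYP-D3(BJ)/def2-SVP, and every other level here is a single point on those geometries. What does going from the level of the geometries to each other level do to the barrier? How high is the barrier at each of them? And what becomes of the reaction energy? Read every energy as electronic energy at B3LYP-D3(BJ)/def2-SVP in the gas phase unless the sentence names something else, and every barrier as measured from the separated molecules.

Take the shifts in turn. The first level to look at keeps the basis set of the geometries and takes another functional. In the calculation, set against B3LYP-D3(BJ)/def2-SVP, ωB97X-D/def2-SVP//B3LYP-D3(BJ)/def2-SVP raises the barrier, counted from the separated molecules, by 2.7 kcal/mol, both in electronic energy in the gas phase. The next level keeps that functional and takes another basis set. Computed as a single point, set against B3LYP-D3(BJ)/def2-SVP, ωB97X-D/6-311+G(d,p)//B3LYP-D3(BJ)/def2-SVP raises the barrier, counted from the separated molecules, by 7.3 kcal/mol, both in electronic energy in the gas phase. The last level keeps that basis set and takes a third functional. On the same footing, set against B3LYP-D3(BJ)/def2-SVP, M06-2X/6-311+G(d,p)//B3LYP-D3(BJ)/def2-SVP raises the barrier, counted from the separated molecules, by 7.1 kcal/mol, both in electronic energy in the gas phase.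

Now the barriers themselves, in the same order. For the level of the geometries, the calculation finds a 4.2 kcal/mol barrier in electronic energy above the separated molecules at B3LYP-D3(BJ)/def2-SVP in the gas phase. The first single point yields a 6.9 kcal/mol barrier in electronic energy above the separated molecules at ωB97X-D/def2-SVP//B3LYP-D3(BJ)/def2-SVP in the gas phase. The second single point yields an 11.5 kcal/mol barrier in electronic energy above the separated molecules at ωB97X-D/6-311+G(d,p)//B3LYP-D3(BJ)/def2-SVP in the gas phase. The third single point yields an 11.3 kcal/mol barrier in electronic energy above the separated molecules at M06-2X/6-311+G(d,p)//B3LYP-D3(BJ)/def2-SVP in the gas phase.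

The reaction energies come in that order as well. The optimised minima have a reaction energy of -19.8 kcal/mol in electronic energy between the separate, relaxed molecules of the two sides at B3LYP-D3(BJ)/def2-SVP in the gas phase. The first single point yields a reaction energy of -21.3 kcal/mol in electronic energy between the separate, relaxed molecules of the two sides at ωB97X-D/def2-SVP//B3LYP-D3(BJ)/def2-SVP in the gas phase. The second single point yields a reaction energy of -15.6 kcal/mol in electronic energy between the separate, relaxed molecules of the two sides at ωB97X-D/6-311+G(d,p)//B3LYP-D3(BJ)/def2-SVP in the gas phase. The third single point yields a reaction energy of -16.7 kcal/mol in electronic energy between the separate, relaxed molecules of the two sides at M06-2X/6-311+G(d,p)//B3LYP-D3(BJ)/def2-SVP in the gas phase.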